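Start with me at the reactant end of the path, and keep your eye on the left-hand structure of this step: `CC(C)(OC(F)(F)F)[CH:4]=[O+:8][BH3-:5]>>CC(C)(OC(F)(F)F)[CH2:4][O:8][BH2:5]`. The step drawn here, read from left to right, is a hydride shift from boron to carbon in the Lewis adduct of a borane and a carbonyl compound.

What do you see on the left? Boron B5 holds three hydrogens, one of them named H5, and it is bonded to O8. You will find a formal minus charge on B5 and a formal plus charge on O8. O8 is joined to C4 by a double bond. C4 carries one hydrogen of its own, and its other neighbour is a carbon with two methyl groups and an oxygen that bears the trifluoromethyl group.

Now read the right-hand side. The former H5 stands on C4, and C4 holds two hydrogens. B5 has two hydrogens and is bonded to O8, and the formal charges are gone. Count neighbours with me: B5 has four on the left and three on the right, C4 has three on the left and four on the right. O8 has the same two on both sides, C4 and B5. The methyl groups and the trifluoromethyl group stand the same on both sides of the arrow.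

Which bonds have to change? H5-C4 forms and B5-H5 breaks. C4-O8 drops to a single bond.

Two things are open for you now: the height of the climb and the place of the transition state on the path. You need two conventions for the numbers. What follows is electronic energy at B3LYP-D3(BJ)/def2-SVP in the gas phase wherever nothing else is named, with each barrier counted from the minimum at the reactant end of the path. The bond orders are of Wiberg's kind, in the IAO basis and the charges are IAO charges.

Put H5 in the middle of your view, with B5 and C4 as its neighbours: at 2% of the stretch of the path in which the bonds change the electronic energy at B3LYP-D3(BJ)/def2-SVP in the gas phase is 13.9 kcal/mol above the minimum at the reactant end of the path, with H5-C4 at 2.17 Å (bond order 0.04), B5-H5 at 1.23 Å (0.91).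

Where does the transition state lie? The transition state comes at 8% of the stretch of the path in which the bonds change. And how far have the bond changes come there? Judged by how far the bond changes have come at the transition state, 8% on average (under 40% early, over 60% late), the transition state is early; the per cent of the stretch says where it lies on the way, which is another measure. How high does it stand? The calculation finds a barrier in electronic energy above the minimum at the reactant end of the path at B3LYP-D3(BJ)/def2-SVP in the gas phase that comes to 14.0 kcal/mol. Beside it stands a barrier in electronic energy above the minimum at the reactant end of the path at ωB97M-V/def2-TZVP//B3LYP-D3(BJ)/def2-SVP in the gas phase that comes to 12.4 kcal/mol. The path runs in one stage.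

Now look again at H5, B5 and C4: at 74% of the stretch of the path in which the bonds change the electronic energy at B3LYP-D3(BJ)/def2-SVP in the gas phase is 16.2 kcal/mol below the minimum at the reactant end of the path, with H5-C4 at 1.14 Å (bond order 0.79), B5-H5 at 1.75 Å (0.12). At 74% of that stretch the path is not yet at its end: the energy there lies 26.1 kcal/mol above the minimum at the product end of the path. The step as a whole has a -42.3 kcal/mol reaction energy in electronic energy between the minima at the two ends of the path at B3LYP-D3(BJ)/def2-SVP in the gas phase.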